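Which bonds have to be made and broken in `OC[c:9]1[n:11][n:7][cH:2][n:3][n:8]1.C[C:5]#[CH:10]>>C[C:5]1=[CH:10][C@:9]2(CO)[N:11]=[N:7][C@H:2]1[N:3]=[N:8]2`, and what sits at the reacting atoms?

As drawn, from left to right, this step is a Diels-Alder reaction of an azine with an alkyne.

Two bonds have to be made, C9-C10 and C2-C5, and the drawing breaks none. The azine `OC[c:9]1[n:11][n:7][cH:2][n:3][n:8]1` is a six-membered ring of four nitrogen atoms and two carbon atoms, in the sequence C9, N11, N7, C2, N3, N8. C9 carries a hydroxymethyl group and C2 carries a hydrogen. The alkyne `[CH:10]#[C:5]C` has its triple bond between C10 and C5; C5 carries a methyl group and C10 carries a hydrogen. The product `C[C:5]1=[CH:10][C@:9]2(CO)[N:11]=[N:7][C@H:2]1[N:3]=[N:8]2` is bicyclic: C9 and C2 are joined by three bridges of two atoms each, namely N11 and N7, N8 and N3, C10 and C5. In this product C10-C5 is a double bond. N11-N7 and N8-N3 are drawn as double bonds, and C9-N11, C9-N8, N3-C2 and N7-C2 as single bonds. C9 has four neighbours there: N11, N8, C10 and the carbon of the hydroxymethyl group. The four neighbours of C2 are N7, N3, C5 and its hydrogen.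

The energies are electronic, in the gas phase; the two levels differ in how the energy is computed, not in the structures: the geometries are those of B3LYP-D3(BJ)/def2-SVP; a reaction energy is the difference between the separate, relaxed molecules of the two sides. The reaction energy of this step is -37.7 kcal/mol at M06-2X/def2-TZVP, -40.5 kcal/mol at ωB97M-V/def2-TZVP: a shift of -2.8 kcal/mol. For this class (182 counted steps), the same change of level shifts the reaction energy by -3.1 kcal/mol in the median, by -4.0 kcal/mol to -2.2 kcal/mol in eight of ten; this step, one of those counted, lies inside that span. On a further step of the class, its reaction energy at M06-2X/def2-TZVP less 3.1 kcal/mol stands for the one at ωB97M-V/def2-TZVP, give or take 0.9 kcal/mol, as far as that span reaches from the median; what the margin covers is the shift's spread among the counted steps, not the error of either level. This step by the rule: -37.7 kcal/mol less 3.1 kcal/mol comes to -40.8 kcal/mol; at ωB97M-V/def2-TZVP the calculation gives -40.5 kcal/mol, 0.3 kcal/mol away, inside the margin; taken over unchanged, the value at M06-2X/def2-TZVP would lie 2.8 kcal/mol from the one at ωB97M-V/def2-TZVP.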